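The rings here run in a chain: a pyridine bearing a methyl group and a methylsulfonyl group is joined through an ether oxygen to a fluorinated pyrimidine, and that ring is joined through another ether oxygen to a piperidine, whose nitrogen is acylated by a carbonyl bonded to a cyclopropane carbon that also carries a methyl group. `c1(c(ncnc1Oc1c(C)nc(S(=O)(=O)C)cc1)OC1C[CH2:1][N:2]([C:4]([C:3]2(CC2)C)=[O:5])[CH2:6]C1)F` You asked what moves in this molecule and what the move costs. Read the labels first: C4 is the carbonyl carbon, O5 its oxygen, N2 the piperidine nitrogen, C1 and C6 the ring carbons bonded to N2, and C3 the cyclopropane carbon, with C4-N2 as the moving part. The motion is a rotation around the carbon-nitrogen bond of a tertiary amide. The numbers below have a single origin. Both energies and geometries come from OrbMol v2, a neural network potential.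

A forecaster looked at the drawing alone and reasoned from the amide. The forecaster took C4-N2 to have partial double-bond character, from the nitrogen lone pair spilling into the carbonyl, and saw that twisting would break that overlap. A plain acylated piperidine set the starting estimate, and then the acyl group was weighed: C3, a fully substituted cyclopropane carbon, looked like a somewhat slimmer tert-butyl group pressing on whichever of C1 or C6 lay beside it. That pressure, the forecaster reasoned, strained the planar minimum and was relieved at the saddle, which brought the barrier down from the plain case, and donation from the cyclopropane into the carbonyl through its bent bonds trimmed it a little further. The two ends seemed almost equal in energy, as the distant ether on the piperidine hardly told C1 from C6, and the aromatic rings were treated as spectators. At the saddle the nitrogen was pictured as pyramidal with its lone pair decoupled, leaving C4-N2 almost a single bond.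

Now the calculation. The potential mimics ωB97M-V/def2-TZVPD. The path runs from the start over the saddle point to the end. The measure is gas-phase electronic energy, from the first minimum. The turn takes a climb of 11.6 kcal/mol to the saddle point. The barrier rests on one initial conformer. On the barrier the forecaster named 12.0 kcal/mol, which is 0.4 kcal/mol too high. End minus start is -0.1 kcal/mol, too little to call one the lower. The drawing makes C1 and C6 equivalent: the two ends differ only in how the rest is folded. The side of O5 is held by C1 at the start and by C6 at the end.

Now follow the atoms along the path. The torsion O5-C4-N2-C6 moves from about 170° at the start to 61° at the saddle point and to about 0° at the end. The torsion O5-C4-N2-C1 goes from about 0° through -61° at the saddle point to about -170°. At the saddle point both groups on N2 lean toward O5, one on each face of the carbonyl plane. At the start C4-N2 is 1.37 Å, at the transition state 1.44 Å, at the end 1.37 Å. The forecast of 1.45 Å for the axis at the saddle point proved 0.01 Å too long. The total of the bond angles around N2 moves from 359° through about 330° in the transition structure to 359°. C4-O5 is 1.22 Å at the start, 1.21 Å in the transition state and 1.22 Å at the end. C4-C3 goes from 1.51 Å through 1.49 Å at the saddle point to 1.51 Å. The group joined through C4-C3 turns as well. Only one of the two ways over the top was calculated.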